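`C[C:5]1(C)[O:3][CH:6]=[C:9]1c1ccc(C(F)(F)F)cc1>>C[C:5](C)=[C:9](c1ccc(C(F)(F)F)cc1)[CH:6]=[O:3]`

`C[C:5]1(C)[O:3][CH:6]=[C:9]1C(=O)C(F)(F)F>>C[C:5](C)=[C:9](C(=O)C(F)(F)F)[CH:6]=[O:3]`

One class holds both reactions shown: taken from left to right as drawn, either one is a four-electron ring opening of a 2H-oxete.

The single change between the two reactions is the group on C9: a 4-(trifluoromethyl)phenyl group in the 4-(trifluoromethyl)phenyl member, a trifluoroacetyl group in the trifluoroacetyl member. Each left-hand side is a four-membered ring of one oxygen and three carbons. In that ring O3 is bonded to C5 and C6, C5 carries two methyl groups, C5 is singly bonded to C9, and C6 is double-bonded to C9. Each right-hand side is an open chain: C6 is now an aldehyde carbon with O3 double-bonded to it, and C5, still with its two methyl groups, is double-bonded to C9.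

The same bonds change in both members. O3-C5 breaks, and the ring is gone with it. O3-C6 rises to a double bond, C9-C5 rises to a double bond, and C6-C9 drops to a single bond.

The changed group sits on C9 on both sides, attached directly to an atom whose bonds change. In the 4-(trifluoromethyl)phenyl member the atom bonded to C9 is a carbon of a benzene ring, and the trifluoromethyl group stands further off, at the para position of that ring. In the trifluoroacetyl member the atom bonded to C9 is a carbonyl carbon, and the trifluoromethyl group stands on that carbonyl carbon.

Structures are not part of the comparison: reactants and products are those of B3LYP-D3(BJ)/def2-SVP, and so are the harmonic frequencies; a difference of 1.0 kcal/mol or less is too close to call; above that, the lower reaction energy is the more negative or less positive one; what is compared throughout is the reaction energy at B3LYP-D3(BJ)/def2-SVP in the gas phase; right-hand side less left-hand side, taken between the reactant and the product, each at its lowest located minimum: that is either member's reaction energy; each free energy is that of ideal gases at 1 atm and 298.15 K.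

In electronic energy the 4-(trifluoromethyl)phenyl member shows a reaction energy of -18.4 kcal/mol, the trifluoroacetyl member one of -13.3 kcal/mol; the two differ by 5.1 kcal/mol, with the 4-(trifluoromethyl)phenyl member the lower.

The 4-(trifluoromethyl)phenyl member has a reaction energy of -20.6 kcal/mol in free energy, the trifluoroacetyl member one of -14.7 kcal/mol: a difference of 5.9 kcal/mol, and the 4-(trifluoromethyl)phenyl member lies lower.

Subtracting the 4-(trifluoromethyl)phenyl member's reaction energy from the trifluoroacetyl member's gives the energy of a formal exchange: the trifluoroacetyl member's reaction forwards, the 4-(trifluoromethyl)phenyl member's backwards.

Between electronic energy and free energy the shifts in reaction energy are -2.2 kcal/mol for the 4-(trifluoromethyl)phenyl member, -1.4 kcal/mol for the trifluoroacetyl member; with its sign, the difference is +5.1 kcal/mol before and +5.9 kcal/mol after the change, 0.8 kcal/mol apart.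

For this class the count runs over 368 pairs, which draw on 264 reactions: by size, reaction energies shift by 1.4 kcal/mol in the median and differences change by 0.4 kcal/mol; eight in ten differences change by no more than 0.7 kcal/mol; of 303 pairs with a lower member in electronic energy, that member is still the lower in free energy in 290, the other one in none, and the call is too close in 13; this pair is part of that count.

For one more pair from the class, take the difference in free energy to be its value in electronic energy: within 0.7 kcal/mol of that value eight times out of ten; in 290 of the 303 ranked pairs the lower member stays the same; one reaction energy alone shifts by 1.4 kcal/mol in the median, at least double the 0.4 kcal/mol of a difference; agreement between the two settings is counted; the accuracy of the harmonic treatment is a separate matter.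

Held against that rule, this pair's difference changes by 0.8 kcal/mol, outside the rule's 0.7 kcal/mol; in electronic energy as in free energy, the lower reaction energy belongs to the 4-(trifluoromethyl)phenyl member.

How often such an estimate holds was counted on some computed cases of the class; for further cases it may hold less often.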